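`[Pd+:4]([c:2]1ccc(NC(=O)c2ccccc2OCc2ccncc2)cc1)(<-[P:6](C)(C)C)<-[OH:5][B-:1]1([c:3]2ccc(F)cc2)OCCO1>>[Pd:4]([c:2]1ccc(NC(=O)c2ccccc2OCc2ccncc2)cc1)(<-[P:6](C)(C)C)([c:3]1ccc(F)cc1)<-[OH:5][B:1]1OCCO1`

Pd4-C3 forms and C3-B1 breaks. The step is a transmetalation, in which an aryl group moves from boron to palladium. In the starting drawing, Pd4 carries a positive charge and holds C2, P6 and O5. C2 belongs to a benzene ring; at the far side of that ring, an amide nitrogen leads to a benzoyl group, whose ortho oxygen runs through a methylene group to a pyridine ring. This long arm stays attached through C2 for the whole step. P6 belongs to trimethylphosphine. O5 is a hydroxyl oxygen that gives its electrons to Pd4 and is also bonded to B1, which ties the metal to boron. B1 carries the negative charge and has four neighbours: O5, C3 of a fluorophenyl ring, and the oxygens of a ring closed by an ethylene bridge. The fluorophenyl ring is the group that travels. The atoms Pd4, C3, B1 and O5 mark out the ring through which it passes. In the final drawing, Pd4 holds both aryl groups along with P6 and O5, both charges have gone, and B1 keeps O5 and its ring oxygens.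

The drawing leaves several matters open. How do the groups stand around Pd4 as the aryl group arrives? How far has C3 travelled towards the metal at the saddle point, and how far has it left boron? Does the oxygen link hold, and what happens to the phosphine? What does the passage cost in energy?

Around Pd4, C3 faces P6 and O5 faces C2 at the transition state. The angle C2-Pd4-O5 is 175° in the form it leaves, 171° at the transition state and 176° in the form it reaches. Pd4-C3 moves from 2.34 Å through 2.15 Å at the transition state to 2.05 Å. C3-B1 goes from 1.64 Å in the form it leaves to 2.03 Å at the transition state. In the form it leaves the angle Pd4-C3-B1 is 87°, at the transition state 76°. Pd4-O5 goes from 2.13 Å in the form it leaves to 2.17 Å at the transition state. At the transition state B1-O5 comes to 1.46 Å; it is 1.55 Å in the form it leaves and 1.39 Å in the form it reaches. Pd4-P6 reads 2.28 Å at the transition state, against 2.22 Å in the form it leaves and 2.34 Å in the form it reaches.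

This is one step of the cycle, from a complex taken as formed. Energies are electronic, for the gas phase, and a barrier counts from the starting minimum. The neural network potential OrbMol v2 was trained to reproduce ωB97M-V/def2-TZVPD; only one starting conformer was followed. The passage requires a climb of 11.8 kcal/mol to the saddle point. The two minima lie 0.1 kcal/mol apart, too little to call one the lower.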